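`COC(=O)[N:3]=[N+:1]=[N-:5].CC[C:2]#[C:4]C`

Let us put both reactions on the board and start with what stays the same. The azide is `COC(=O)[N:3]=[N+:1]=[N-:5]` in each, with the ester group on N3, the central nitrogen N1 next to it and the end nitrogen N5 beyond. The alkyne keeps its methyl group on C4 in each. For the ethyl member the whole reaction is drawn as `COC(=O)[N:3]=[N+:1]=[N-:5].CC[C:2]#[C:4]C>>CC[c:2]1[n:3](C(=O)OC)[n:1][n:5][c:4]1C`. Two bonds form, N3-C2 and N5-C4. The drawn product holds a five-membered ring.

Now the one change. It sits on C2: the ethyl member has an ethyl group there, and the methoxy member has a methoxy group, as in `CO[C:2]#[C:4]C`. The varied group stands directly on a reacting atom, the carbon at which N3-C2 forms.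

What does swapping ethyl for methoxy do to the barrier? What happens at each of the two forming bonds, and where does charge sit on the reacting atoms?

For the energies on this board, here the level is ωB97M-V/def2-TZVP//B3LYP-D3(BJ)/def2-SVP in the gas phase, energies are told in electronic energy and a barrier is measured from the separated molecules, save where something else is named. In the calculation, going from the ethyl member to the methoxy member lowers the barrier in electronic energy above the separated molecules at ωB97M-V/def2-TZVP//B3LYP-D3(BJ)/def2-SVP in the gas phase by 3.8 kcal/mol, from 21.1 kcal/mol to 17.3 kcal/mol.

Let us look at the two transition states. For what comes now, bond orders are Wiberg bond orders in the IAO basis and charges are IAO charges, at B3LYP-D3(BJ)/def2-SVP. The transition state is early in both members.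

The group stands on C2. The next bond to ask about is N3-C2, the one that ends on that atom. How long is it in each member? N3-C2 at the transition state of the ethyl member, 2.27 Å, is shorter than that bond at the transition state of the methoxy member, 2.51 Å. C4 is the neighbour of C2. What about N5-C4? N5-C4 at the transition state of the ethyl member, 2.14 Å, is longer than that bond at the transition state of the methoxy member, 2.03 Å. Set side by side within one structure, N5-C4 at the transition state of the ethyl member, 2.14 Å, is shorter than N3-C2, 2.27 Å, and N5-C4 at the transition state of the methoxy member, 2.03 Å, is shorter than N3-C2, 2.51 Å.

Where does the step end? As computed, the reaction energy in electronic energy between the separate, relaxed molecules of the two sides at ωB97M-V/def2-TZVP//B3LYP-D3(BJ)/def2-SVP in the gas phase for the methoxy member, -70.1 kcal/mol, is lower than that for the ethyl member, -66.0 kcal/mol.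

Back at the transition states, where does the charge sit on the reacting atoms? We begin at the atom that carries the change: the charge on C2 at the transition state of the methoxy member, 0.20 e, is more positive than that at the transition state of the ethyl member, 0.01 e. Its partner across the forming bond is N3, and the charge on N3 at the transition state of the ethyl member, -0.23 e, is more positive than that at the transition state of the methoxy member, -0.30 e. At the other end of the azide, the charge on N5 at the transition state of the ethyl member, -0.11 e, and that at the transition state of the methoxy member, -0.11 e, are about the same. On the carbon with the methyl group, the charge on C4 at the transition state of the methoxy member, -0.10 e, is more negative than that at the transition state of the ethyl member, -0.06 e.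

And the charge on C4 at the transition state: does it go along with the barrier here?

In this pair the lower barrier in electronic energy above the separated molecules at ωB97M-V/def2-TZVP//B3LYP-D3(BJ)/def2-SVP in the gas phase goes with the more negative charge on C4 at the transition state.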